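`C[C@@:5]1(C(F)F)[CH:9]=[CH:7][O:6]1>>C/[C:5](C(F)F)=[CH:9]/[CH:7]=[O:6]`

`C[Si](C)(C)[C@:5]1(C)[CH:9]=[CH:7][O:6]1>>C[Si](C)(C)/[C:5](C)=[CH:9]\[CH:7]=[O:6]`

One class holds both reactions shown: taken from left to right as drawn, either one is a four-electron ring opening of a 2H-oxete.

Both the difluoromethyl member and the trimethylsilyl member share the same reacting atoms, C5, O6, C7 and C9. On the left-hand side of each stands a four-membered ring of these atoms, with a double bond between C7 and C9; on the right-hand side stands an open-chain aldehyde whose carbonyl group is made up of C7 and O6. In both reactions O6-C5 breaks, which opens the ring. O6-C7 rises to a double bond, C9-C5 rises to a double bond, and C7-C9 drops to a single bond. The one group changed is a substituent on C5: the difluoromethyl member carries a difluoromethyl group there, the trimethylsilyl member a trimethylsilyl group. On the left-hand side this group sits directly on C5, the ring carbon bonded to O6 and C9, an atom whose bonds change. On the right-hand side it sits on C5 as well, at one end of the double bond to C9.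

Two reaction energies within 1.0 kcal/mol of each other are too close to call; otherwise the more negative one is named as the lower; neither the level nor the medium changes: each number is a reaction energy at B3LYP-D3(BJ)/def2-SVP in the gas phase; for both members the reaction energy is taken between the reactant and the product, each at its lowest located minimum, right-hand side less left-hand side; the four numbers rest on the structures optimised at B3LYP-D3(BJ)/def2-SVP, on which the harmonic frequencies are computed at the same level; a molecule's zero-point-corrected energy takes in, beside the electronic energy, the energy that its harmonic vibrations keep at absolute zero.

In electronic energy the reaction energy of the difluoromethyl member is -24.9 kcal/mol and that of the trimethylsilyl member -28.3 kcal/mol: the trimethylsilyl member is lower in reaction energy by 3.4 kcal/mol.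

Taken in the zero-point-corrected energy, the reaction energy is -25.3 kcal/mol in the difluoromethyl member's case and -28.3 kcal/mol in the trimethylsilyl member's; the two differ by 3.0 kcal/mol, with the trimethylsilyl member the lower.

Subtracting the difluoromethyl member's reaction energy from the trimethylsilyl member's gives the energy of a formal exchange: the trimethylsilyl member's reaction forwards, the difluoromethyl member's backwards.

Between electronic energy and the zero-point-corrected energy the shifts in reaction energy are -0.4 kcal/mol for the difluoromethyl member, 0.0 kcal/mol for the trimethylsilyl member; the difference was -3.4 kcal/mol and becomes -3.0 kcal/mol: a change of 0.4 kcal/mol.

In this class, where 367 pairs of 263 reactions are counted, a pair's difference changes by a median of 0.1 kcal/mol, against 0.5 kcal/mol for a reaction energy alone, both as sizes; in eight pairs out of ten the change is 0.3 kcal/mol or less; 302 pairs can be ranked in electronic energy, and in the zero-point-corrected energy the ranking is unchanged in 297, reversed in none and lost, as too close, in 5; this pair is one of the pairs counted for the class.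

For a pair of the class that was not counted, the difference in electronic energy serves as the estimate in the zero-point-corrected energy, to within 0.3 kcal/mol eight times out of ten; of the 302 ranked pairs the ranking survives in 297; a difference changes by 0.1 kcal/mol in the median, a reaction energy on its own shifts by 0.5 kcal/mol: at least twice as much; the 0.3 kcal/mol reflects how the differences scatter, not how accurate the harmonic treatment is.

In this pair the difference changes by 0.4 kcal/mol, outside the rule's 0.3 kcal/mol; and the trimethylsilyl member keeps the lower reaction energy from electronic energy to the zero-point-corrected energy.

How often such an estimate holds was counted on some computed cases of the class; for further cases it may hold less often.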